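Look with me at what sits on the reacting atoms of this step: `C=C(/[CH:7]=[CH:3]\O)[NH:1]C>>C=C1[CH-:7][C@@H:3](O)[N@@H+:1]1C`. Sorted by what happens to the bonds, this step stands with steps that start from one molecule, from a public data set, recomputed alike, in which likewise a carbon-nitrogen bond forms and a carbon-carbon double bond becomes a single bond. The sorting looks at the changing bonds and at which of them share an atom, at nothing beyond in the molecule; the members hold up to 10 non-hydrogen atoms.

What do you see on those atoms? C3 carries a hydroxyl group and one hydrogen, and a double bond joins it to C7, which carries one hydrogen of its own. N1 carries one hydrogen and a methyl group. Where does C7 lead? To an unlabelled carbon, which also holds N1 and, by a double bond, a methylene group. Follow the open chain from the nitrogen and you pass that carbon, then C7, and arrive at C3, with two carbons between N1 and C3.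

Which bonds change, then? N1-C3 forms, and you can trace the new link straight across that stretch of chain. C3-C7 drops to a single bond. What does the product look like? It holds a four-membered ring of three carbons and one nitrogen. C3 now bears the hydroxyl group, its hydrogen, and single bonds to N1 and C7. N1 now bears a positive formal charge, and C7 a negative formal charge beside its one hydrogen.

Electronic energies in the gas phase, barriers from the minimum at the reactant end of the path; both levels on geometries from B3LYP-D3(BJ)/def2-SVP. From B3LYP/def2-SVP to B3LYP-D3(BJ)/def2-SVP this step's barrier goes from 64.1 kcal/mol to 64.2 kcal/mol: by +0.1 kcal/mol. The 96 steps of its class computed alike show -0.4 kcal/mol in the median for that change, eight of ten between -1.3 kcal/mol and +0.4 kcal/mol: this step lies inside that span. The class's median move is small, -0.4 kcal/mol, so it is the allowance that counts; the barrier at B3LYP-D3(BJ)/def2-SVP of a next step computed alike is estimated by its barrier at B3LYP/def2-SVP with the class's median added, give or take 0.9 kcal/mol: of the steps counted, eight of ten or more bear that out. Taken as it is, this step's barrier at B3LYP/def2-SVP misses the one at B3LYP-D3(BJ)/def2-SVP by 0.1 kcal/mol; with the median added the sum reads 63.7 kcal/mol and misses by 0.5 kcal/mol: within the allowance; for this one step adding the median widens the miss. This step belongs to the 96 steps counted.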